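Question: for the diene `[CH2:4]=[CH:3]/[CH:2]=[CH:5]/SCC` and the nitroso compound `C[N:7]=[O:6]`, which of four computed cycloaddition paths has the smallest barrier, and what goes with that barrier at the transition state?

Read along its chain, the diene runs C5, C2, C3, C4. An ethylthio group sits on C5, C4 is a bare methylene end, and the inner carbons C2 and C3 carry hydrogen alone. In the nitroso partner a methyl group sits on N7, while O6 carries no group at all. The two ends of the diene differ, and the two atoms of the partner differ as well, so two pairings are open.

In the ortho pairing, C5-N7 and C4-O6 form, as in `CCS/[CH:5]=[CH:2]/[CH:3]=[CH2:4].C[N:7]=[O:6]>>CCS[C@H:5]1[CH:2]=[CH:3][CH2:4][O:6][N:7]1C`. The ring of `CCS[C@H:5]1[CH:2]=[CH:3][CH2:4][O:6][N:7]1C` runs C5, C2, C3, C4, O6, N7, with the ethylthio carbon joined to nitrogen and the methylene carbon joined to oxygen. In the meta pairing, C4-N7 and C5-O6 form, as in `CCS/[CH:5]=[CH:2]/[CH:3]=[CH2:4].C[N:7]=[O:6]>>CCS[C@@H:5]1[CH:2]=[CH:3][CH2:4][N:7](C)[O:6]1`. The ring of `CCS[C@@H:5]1[CH:2]=[CH:3][CH2:4][N:7](C)[O:6]1` runs C5, C2, C3, C4, N7, O6, with the ethylthio carbon joined to oxygen and the methylene carbon joined to nitrogen. Both pairings close a six-membered ring. In each of them two bonds form, C2-C3 rises to a double bond, and C2-C5, C3-C4 and N7-O6 drop to single bonds.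

Each pairing goes by two names, exo and endo, with the same new bonds under both names. That gives four paths: exo ortho, exo meta, endo meta and endo ortho. How far have the new bonds come at each transition state? How high is each barrier? Does the one go along with the other?

By bond order is meant the Wiberg bond order in the IAO basis, at B3LYP-D3(BJ)/def2-SVP. The reacting atoms form a ring of six atoms at all four transition states.

The exo ortho path comes to a saddle point with 2.01 Å for C5-N7 and 2.08 Å for C4-O6 at the transition state of the exo ortho path. On average the two forming bonds stand at 41% of their change in bond order, and the transition state of the exo ortho path is central.

The exo meta path has an optimised structure with 1.94 Å for C4-N7 and 2.33 Å for C5-O6 at the transition state of the exo meta path. At the transition state of the exo meta path, C4-N7 is further along than C5-O6. On average the two forming bonds stand at 36% of their change in bond order at the transition state of the exo meta path, and the transition state of the exo meta path is early.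

The endo meta path shows 1.95 Å for C4-N7 and 2.65 Å for C5-O6 at the transition state of the endo meta path. At the transition state of the endo meta path, C5-O6 is less advanced than C4-N7. On average the two forming bonds stand at 27% of their change in bond order at the transition state of the endo meta path, and the transition state of the endo meta path is early.

The endo ortho path, in turn, has 1.90 Å for C5-N7 and 2.52 Å for C4-O6 at the transition state of the endo ortho path. At the transition state of the endo ortho path, C4-O6 is less advanced than C5-N7. On average the two forming bonds stand at 31% of their change in bond order at the transition state of the endo ortho path, and the transition state of the endo ortho path is early.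

How evenly do the two forming bonds share the change on each path? In rising order of the synchronicity at the transition state: the endo meta path, 0.43; the endo ortho path, 0.54; the exo meta path, 0.65; the exo ortho path, 0.93.

Then the energies. Barriers are counted from the separated molecules; unless something else is named they are given in electronic energy, in the gas phase, at ωB97M-V/def2-TZVP//B3LYP-D3(BJ)/def2-SVP. How high does each path stand? In rising order of the barrier in electronic energy above the separated molecules at ωB97M-V/def2-TZVP//B3LYP-D3(BJ)/def2-SVP in the gas phase: the endo meta path, 11.3 kcal/mol; the endo ortho path, 12.8 kcal/mol; the exo meta path, 18.9 kcal/mol; the exo ortho path, 20.6 kcal/mol.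

The two endo paths share a name and differ in the pairing. For these two, the barrier in electronic energy above the separated molecules at ωB97M-V/def2-TZVP//B3LYP-D3(BJ)/def2-SVP in the gas phase of the endo ortho path lies 1.5 kcal/mol above that of the endo meta path. The endo meta path is favoured over the endo ortho path, of the paths computed.

The two meta paths share a pairing and differ in the name. For these two, the barrier in electronic energy above the separated molecules at ωB97M-V/def2-TZVP//B3LYP-D3(BJ)/def2-SVP in the gas phase of the endo meta path lies 7.6 kcal/mol below that of the exo meta path. Across the series the calculation has a range of 9.3 kcal/mol between the lowest and the highest value of the barrier in electronic energy above the separated molecules at ωB97M-V/def2-TZVP//B3LYP-D3(BJ)/def2-SVP in the gas phase in the series.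

For comparison, the endo meta path has a barrier of 0.6 kcal/mol in electronic energy above the separated molecules at B3LYP-D3(BJ)/def2-SVP in the gas phase on the endo meta path. Beside it, the endo ortho path has a barrier of 3.1 kcal/mol in electronic energy above the separated molecules at B3LYP-D3(BJ)/def2-SVP in the gas phase on the endo ortho path.

Does the mean share of their change in bond order that the two forming bonds have made go along with the barrier?

Among the four paths, in every pair that differs in both, the lower barrier in electronic energy above the separated molecules at ωB97M-V/def2-TZVP//B3LYP-D3(BJ)/def2-SVP in the gas phase goes with the smaller mean share of their change in bond order that the two forming bonds have made at the transition state; in three further pairs the barrier differs though that share does not.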